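On seeing the structures, the forecaster thought of a small ring that would open while a hydrogen shifts to the neighbouring carbon. The reactant is `[H]/N=[C:5]1/[N:3](C)[CH:4]1C`, a three-membered ring made of N3, C4 and C5. C5 carries a carbon-nitrogen double bond outside the ring, N3 carries a methyl group, and C4 carries a methyl group and H4. The product is the open chain `[H]/N=[CH:5]\[C:4](C)=[N:3]\C`. Setting the two drawings side by side, C5-N3 breaks, C4-H4 breaks and C5-H4 forms, while C4-N3 rises to a double bond. The whole step reads `[H]/N=[C:5]1/[N:3](C)[CH:4]1C>>[H]/N=[CH:5]\[C:4](C)=[N:3]\C`.

The forecaster reasoned that opening the small ring and making two neighbouring double bonds in a chain should give the step a good push. It thought that the two methyl groups would help the new double bond between C4 and N3. The forecaster judged that the double bond outside the ring at C5 would offer the hydrogen a ready place to land. Against that, the forecaster argued that one transition state would have to stretch a ring bond to nitrogen and hold a bridging hydrogen as well, and that this should cost a good deal of energy. For the geometry, the forecaster expected C5-N3 to be stretched a long distance toward cleavage, since it thought that loosening this bond would let C5 take up the hydrogen. The forecaster pictured C4-H4 as stretched but not greatly so. Weighing an advanced ring cleavage against a partly moved hydrogen, the forecaster concluded that the transition state should be central.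

The saddle point and the energies are the RGD1 data set's: electronic energies at B3LYP-D3/TZVP in the gas phase, each side as the set optimised it. The set assigned the saddle point to this reaction with a trained classifier and reports no path followed from it at a DFT level. Bond orders (Wiberg, IAO basis) and IAO charges are ours, at B3LYP-D3(BJ)/def2-SVP on the set's geometries. The set lists the step the other way round, so the barrier at the set's level is counted from the set's energies of the saddle point and of the side told here as the reactant.

At the saddle point the reacting atoms H4, C4, N3 and C5 form a ring of four atoms. The hydrogen comes up as the opening question, and the optimised structure has a C4-H4 distance of 1.61 Å at the transition state. The forecast of 1.35 Å for C4-H4 came out 0.26 Å too short. On the receiving carbon's side there is a C5-H4 distance of 1.30 Å. The ring bond to nitrogen shows a C5-N3 distance of 1.53 Å. For that ring bond, the forecast of 2.10 Å for C5-N3 came out 0.57 Å too long.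

The bond orders describe the same picture in another currency: the bond order of C5-N3 at the transition state, 0.77, is larger than that of C4-H4, 0.26. In shares of change, C4-H4 stands at 73% of its change in bond order at the transition state, and C5-N3 stands at 37% of its change in bond order. For the new bond to hydrogen, C5-H4 stands at 53% of its change in bond order. The bond that becomes the new double bond has a bond order of 1.18 for C4-N3. Averaged over the set, the three forming and breaking bonds have made 54% of their change in bond order on average. As to where the saddle point stands between the two sides, the blind forecast that the transition state would be central holds: this is a central transition state.

Now the energies. Between the two sides the calculation finds a -19.5 kcal/mol reaction energy. The way back has a reverse barrier of 99.4 kcal/mol above the product. In the forward direction there is a barrier above the reactant that comes to 79.9 kcal/mol. On the height of that climb, the blind forecast of 38.0 kcal/mol for the barrier came out 41.9 kcal/mol too low.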